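`CO[C:9]([O:3][C@@H:7](c1ccccn1)[CH:8]=[CH2:6])=[CH2:1]`

The ring to watch has six atoms, C1, C9, O3, C7, C8 and C6, and the drawing shows all of them: `CO[C:9]([O:3][C@@H:7](c1ccccn1)[CH:8]=[CH2:6])=[CH2:1]>>CO[C:9](=[O:3])[CH2:1][CH2:6]/[CH:8]=[CH:7]/c1ccccn1`. The two methylene ends, C1 and C6, are the atoms that meet. C1-C6 forms and O3-C7 breaks. C9-O3 rises to a double bond, and so does C7-C8, while C1-C9 and C8-C6 each drop to a single bond. C9 ends up as the ester carbon. At the saddle point the six reacting atoms lie in a boat.

The step drawn here, read from left to right, is a Claisen-type [3,3]-sigmatropic rearrangement of an allyl vinyl or allyl aryl ether, sulfide or amine.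

How high is the climb to that boat? And how many figures can honestly be called the barrier of this one saddle point? To start somewhere, here the level is ωB97M-V/def2-TZVP//B3LYP-D3(BJ)/def2-SVP in the gas phase, energies are told in electronic energy and a barrier is measured from the reactant at its lowest located minimum, save where something else is named. The calculation puts the step at a 24.7 kcal/mol barrier at ωB97M-V/def2-TZVP//B3LYP-D3(BJ)/def2-SVP in the gas phase, in electronic energy, above the reactant at its lowest located minimum.

Now change the kind of energy, one term at a time. With the zero-point term included, the step has a 23.3 kcal/mol barrier at ωB97M-V/def2-TZVP//B3LYP-D3(BJ)/def2-SVP in the gas phase, in electronic energy with zero-point energy, above the reactant at its lowest located minimum. Enthalpy comes next, with a 23.1 kcal/mol barrier at ωB97M-V/def2-TZVP//B3LYP-D3(BJ)/def2-SVP in the gas phase, in enthalpy, above the reactant at its lowest located minimum.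

The free energy of activation is the gap in free energy between the saddle point and the reactant, the quantity that enters a rate expression. The step comes out with a 24.4 kcal/mol barrier at ωB97M-V/def2-TZVP//B3LYP-D3(BJ)/def2-SVP in the gas phase, in free energy (harmonic, 1 atm), above the reactant at its lowest located minimum. A change of standard state gives a 24.4 kcal/mol barrier at ωB97M-V/def2-TZVP//B3LYP-D3(BJ)/def2-SVP in the gas phase, in free energy (harmonic, 1 M), above the reactant at its lowest located minimum. Another treatment of the low modes gives a 23.7 kcal/mol barrier at ωB97M-V/def2-TZVP//B3LYP-D3(BJ)/def2-SVP in the gas phase, in free energy (low modes after Grimme, 1 atm), above the reactant at its lowest located minimum.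

Next, keep the structures and change only the method behind the energy. One set of structures, the saddle point and the minima on both sides as optimised at B3LYP-D3(BJ)/def2-SVP, gives a barrier in electronic energy above the reactant at its lowest located minimum in the gas phase of 17.4 kcal/mol at B3LYP-D3(BJ)/def2-SVP, 15.6 kcal/mol at B3LYP-D3(BJ)/6-31G(d), 25.1 kcal/mol at M06-2X/6-311+G(d,p), 25.2 kcal/mol at M06-2X/6-31G(d) and 24.7 kcal/mol at ωB97M-V/def2-TZVP.

The surroundings come last, with two solvents. At B3LYP-D3(BJ)/def2-SVP, in electronic energy, the SMD (solvation model based on density) continuum model of acetonitrile in place of the gas phase lowers the barrier, counted from the reactant at its lowest located minimum, by 1.2 kcal/mol. Turning to the other solvent, at B3LYP-D3(BJ)/def2-SVP, in electronic energy, the SMD (solvation model based on density) continuum model of toluene in place of the gas phase moves the barrier, counted from the reactant at its lowest located minimum, by 1.0 kcal/mol: the two values count as about the same.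

Where does the step lead? The step has a -44.7 kcal/mol reaction energy at ωB97M-V/def2-TZVP//B3LYP-D3(BJ)/def2-SVP in the gas phase, in electronic energy, between the minima at the two ends of the path. It has a -45.3 kcal/mol reaction energy at B3LYP-D3(BJ)/def2-SVP in the gas phase, in electronic energy, between the minima at the two ends of the path.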